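On the left of the reaction `COC[CH2:5][OH:9].C/[N:7]=[CH:3]/CC(F)(F)F>>COC[CH:5]=[O:9].C[NH:7][CH2:3]CC(F)(F)F`, C5 carries the hydroxyl oxygen O9 with its hydrogen H9, along with the hydrogen H5 and a methoxymethyl group. On the imine, N7 bears a methyl group, while C3 bears a methylene that leads to the trifluoromethyl group. Comparing the two sides of the drawing, H5 passes from C5 to C3 and H9 passes from O9 to N7. H5-C3 and H9-N7 form, H5-C5 and O9-H9 break, C5-O9 rises to a double bond and C3-N7 drops to a single bond.

The step drawn here, read from left to right, is an uncatalysed transfer of two hydrogens from an alcohol to an imine.

The saddle point and the minima on both sides were optimised at B3LYP-D3(BJ)/def2-SVP. Every other level discussed here is a single point on those structures. How high is the barrier at the level that produced the geometry? What does each single point assign to the same saddle point? How far does each of these barriers lie from the reference? Which level is right remains outside this discussion, which concerns one saddle point and five levels.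

What follows is electronic energy at B3LYP-D3(BJ)/def2-SVP in the gas phase, with each barrier counted from the separated molecules, wherever nothing else is named. For the saddle point as optimised, the calculation arrives at a barrier of 19.8 kcal/mol in electronic energy above the separated molecules at B3LYP-D3(BJ)/def2-SVP in the gas phase. A change of basis set comes next, and with it the same saddle point carries a barrier of 22.2 kcal/mol in electronic energy above the separated molecules at B3LYP-D3(BJ)/6-31G(d)//B3LYP-D3(BJ)/def2-SVP in the gas phase. Returning to the original basis set with a new functional, the structure stands at a barrier of 18.7 kcal/mol in electronic energy above the separated molecules at PBE0-D3(BJ)/def2-SVP//B3LYP-D3(BJ)/def2-SVP in the gas phase. Two levels remain, each with its own functional and basis set. One of them assigns a barrier of 31.2 kcal/mol in electronic energy above the separated molecules at M06-2X/def2-TZVP//B3LYP-D3(BJ)/def2-SVP in the gas phase. The last one assigns a barrier of 28.2 kcal/mol in electronic energy above the separated molecules at ωB97X-D/6-311+G(d,p)//B3LYP-D3(BJ)/def2-SVP in the gas phase.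

What separates the two sides of the step once the molecules are apart and relaxed? The reference value is a reaction energy of -3.2 kcal/mol in electronic energy between the separate, relaxed molecules of the two sides at B3LYP-D3(BJ)/def2-SVP in the gas phase. Beside it stand a reaction energy of -3.6 kcal/mol in electronic energy between the separate, relaxed molecules of the two sides at B3LYP-D3(BJ)/6-31G(d)//B3LYP-D3(BJ)/def2-SVP in the gas phase and a reaction energy of -3.1 kcal/mol in electronic energy between the separate, relaxed molecules of the two sides at PBE0-D3(BJ)/def2-SVP//B3LYP-D3(BJ)/def2-SVP in the gas phase. The remaining two entries are a reaction energy of 0.0 kcal/mol in electronic energy between the separate, relaxed molecules of the two sides at M06-2X/def2-TZVP//B3LYP-D3(BJ)/def2-SVP in the gas phase and a reaction energy of -2.1 kcal/mol in electronic energy between the separate, relaxed molecules of the two sides at ωB97X-D/6-311+G(d,p)//B3LYP-D3(BJ)/def2-SVP in the gas phase.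

Now the barriers return, each set against the geometry's own level, in the same order as before. For the change of basis set, with B3LYP-D3(BJ)/def2-SVP as the reference, B3LYP-D3(BJ)/6-31G(d)//B3LYP-D3(BJ)/def2-SVP gives a barrier, counted from the separated molecules, that is 2.4 kcal/mol higher, in electronic energy in the gas phase. For the new functional on the original basis set, with B3LYP-D3(BJ)/def2-SVP as the reference, PBE0-D3(BJ)/def2-SVP//B3LYP-D3(BJ)/def2-SVP gives a barrier, counted from the separated molecules, that is 1.1 kcal/mol lower, in electronic energy in the gas phase. Of the two remaining levels, the first comes out as follows: with B3LYP-D3(BJ)/def2-SVP as the reference, M06-2X/def2-TZVP//B3LYP-D3(BJ)/def2-SVP gives a barrier, counted from the separated molecules, that is 11.4 kcal/mol higher, in electronic energy in the gas phase. For the last of the series, with B3LYP-D3(BJ)/def2-SVP as the reference, ωB97X-D/6-311+G(d,p)//B3LYP-D3(BJ)/def2-SVP gives a barrier, counted from the separated molecules, that is 8.4 kcal/mol higher, in electronic energy in the gas phase.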